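`F[C:3]([CH:8]=[CH2:2])=[CH2:1].O=C1C=CC(=O)[CH:7]=[C:6]1Cl`

What does exchanging the fluorine on C3 for chlorine do to the barrier and the transition state of a diene's cycloaddition to a chloroquinone?

The drawn structures frame the answer. The fluoro member joins the diene `[CH2:2]=[CH:8][C:3](=[CH2:1])F` to `O=C1C=CC(=O)[C:6](Cl)=[CH:7]1`, and the chloro member joins the diene `[CH2:2]=[CH:8][C:3](=[CH2:1])Cl` to the same quinone. The varied halogen sits on C3, an inner carbon of the diene, bonded to the terminal C1 and to C8. C8 carries a hydrogen and is bonded to the other terminus, C2. On the quinone, C6 bears a chlorine and C7 a hydrogen. Two bonds form, C1-C7 and C2-C6, so a new ring of six atoms closes. C3 is part of neither new bond; the halogen stands next to C1, an atom that gains one. C8-C3 rises to a double bond, and C1-C3, C2-C8 and C6-C7 drop to single bonds.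

The forecaster reasoned that fluorine would pull the occupied orbital of the diene down and that this would hurt a reaction of normal demand. It reasoned that chlorine would withdraw less and that its diffuse lone pairs would mix more readily with that orbital. The forecaster expected the chloro diene to be the somewhat better electron donor toward the quinone. It expected chlorine to offer more stabilizing dispersion contact with the quinone at the transition state. The forecaster judged that both effects would push the same way and that they would stay modest. It concluded that the chloro member should have the lower barrier and put a figure on the gap.

Unless something else is named, an energy here is an electronic energy at ωB97M-V/def2-TZVP on geometries from B3LYP-D3(BJ)/def2-SVP in the gas phase, and a barrier is counted from the separated molecules. Each member's transition state is the exo one; the endo paths are not compared here. The blind forecast that the chloro member would have the lower barrier holds: the barrier in electronic energy above the separated molecules at ωB97M-V/def2-TZVP//B3LYP-D3(BJ)/def2-SVP in the gas phase for the fluoro member, 18.8 kcal/mol, is higher than that for the chloro member, 17.7 kcal/mol. Going from fluorine to chlorine on C3, the barrier in electronic energy above the separated molecules at ωB97M-V/def2-TZVP//B3LYP-D3(BJ)/def2-SVP in the gas phase of the chloro member lies 1.1 kcal/mol below that of the fluoro member. The blind forecast of 1.2 kcal/mol for the gap by which the chloro member would lie below the other, both barriers taken in electronic energy above the separated molecules at ωB97M-V/def2-TZVP//B3LYP-D3(BJ)/def2-SVP in the gas phase, came out 0.1 kcal/mol too large, which counts as a hit.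

Now the transition states. The charges are IAO charges and the bond orders are of Wiberg's kind, in the IAO basis, at B3LYP-D3(BJ)/def2-SVP. Where on the path do they stand? The transition state is early in both members. The halogen stands next to C1, and the bond to ask about is the one that closes on that atom, C1-C7. C1-C7 is further along than C2-C6 at the transition state of the chloro member. Staying at C1, the charge on C1 at the transition state of the fluoro member, -0.28 e, is more negative than that at the transition state of the chloro member, -0.25 e. The two members are about the same in the mean share of their change in bond order that the two forming bonds have made, the charge on C2, the charge on C6, the charge on C7 and the synchronicity, all at the transition state.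

The step ends at `O=C1C=CC(=O)[C@@]2(Cl)CC=C(F)C[C@@H]12` for the fluoro member and at `O=C1C=CC(=O)[C@]2(Cl)CC=C(Cl)C[C@H]12` for the chloro member. The reaction energy in electronic energy between the separate, relaxed molecules of the two sides at ωB97M-V/def2-TZVP//B3LYP-D3(BJ)/def2-SVP in the gas phase for the fluoro member, -45.1 kcal/mol, is higher than that for the chloro member, -46.3 kcal/mol. For the method behind the geometries, the barrier in electronic energy above the separated molecules at B3LYP-D3(BJ)/def2-SVP in the gas phase for the fluoro member, 12.4 kcal/mol, is higher than that for the chloro member, 11.2 kcal/mol.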